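Which bonds have to be made and broken in `CC(=O)[N:2]=[S@@:1](C1CC1)[CH2:8][CH:3]=[CH2:9]>>CC(=O)[N:2]([CH2:9][CH:3]=[CH2:8])[S:1]C1CC1`? The step drawn here, read from left to right, is a [2,3] rearrangement of an allyl sulfilimine to an N-allyl sulfenamide. You can answer from the drawing: C9-N2 forms and C8-S1 breaks. What do you see on the left? The reactant is a sulfilimine, and S1 carries three groups: a cyclopropyl group, the methylene carbon C8 of an allyl chain, and N2, drawn with a double bond to sulfur. N2 bears an acetyl group beside S1. The allyl chain links C8 to C3 by a single bond, and C3 to the terminal methylene carbon C9 by a double bond. And on the right? The product is a sulfenamide, and N2 carries three groups: the acetyl group, S1 and C9. S1 holds N2 and the cyclopropyl group, with the sulfur-nitrogen bond drawn single. What happens inside the allyl chain? C9-C3 drops to a single bond, and C3-C8 rises to a double bond. C8 is now a terminal methylene carbon, bound to C3 alone. Look at sulfur once more: S1 carries a stereo mark in the reactant and none in the product. One set of geometries, optimised at B3LYP-D3(BJ)/def2-SVP, serves both levels; the energies are electronic, in the gas phase; each reaction energy is taken between the reactant and the product, each at its lowest located minimum. This step's reaction energy reads -28.8 kcal/mol at B3LYP-D3(BJ)/def2-SVP and -19.6 kcal/mol at B3LYP-D3(BJ)/def2-TZVP; that is a shift of +9.2 kcal/mol. For this class (70 counted steps), the same change of level shifts the reaction energy by +8.7 kcal/mol in the median, by +7.9 kcal/mol to +9.6 kcal/mol in eight of ten; this step, one of those counted, lies inside that span. For a further step of this class, the class's rule gives that step's reaction energy at B3LYP-D3(BJ)/def2-TZVP as the one at B3LYP-D3(BJ)/def2-SVP plus 8.7 kcal/mol, usually to within 0.9 kcal/mol, that span's farthest reach from its median; such a margin covers the move from one level to the other and says nothing of the error left at the second. For this step the rule yields -28.8 kcal/mol plus 8.7 kcal/mol, that is -20.1 kcal/mol, against -19.6 kcal/mol at B3LYP-D3(BJ)/def2-TZVP, a gap of 0.5 kcal/mol, inside the margin; without the median shift the two values lie 9.2 kcal/mol apart.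

How often such an estimate holds was counted on some computed cases of the class; for further cases it may hold less often.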